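Notes to self, straight from the drawing: in `N[O:7][CH:2](O)[CH:3]=[O:6]>>N[O:7][CH:3]1[O:6][CH:2]1O` C2 carries a hydrogen, a hydroxyl group and the aminooxy group through O7, and its neighbour C3 is an aldehyde carbon, with one hydrogen and a double bond to O6. This step is classed by the bonds that change in it: two carbon-oxygen bonds form, a carbon-oxygen bond breaks and a carbon-oxygen double bond becomes a single bond; the other members are steps that start from one molecule, taken from two public data sets and computed anew, that share this pattern. Membership goes by the changing bonds and by which of them share an atom, not by what else the molecule bears; the largest member has 10 non-hydrogen atoms. Now this step itself. The reactant is an open chain, with no ring and no formal charge drawn. O7 stands between C2 and the nitrogen, and that nitrogen carries two hydrogens. Start with O7: C2-O7 breaks and C3-O7 forms. Then the aldehyde oxygen: C2-O6 forms and C3-O6 drops to a single bond. At the saddle point the reacting atoms form a ring of four atoms. The product is `N[O:7][CH:3]1[O:6][CH:2]1O`, and what is new in it is an epoxide, a three-membered ring of C2, C3 and O6. O6 now links both carbons, C3 now bears the aminooxy group and a hydrogen, and C2 bears the hydroxyl group and a hydrogen. On geometries from B3LYP-D3(BJ)/def2-SVP throughout: electronic energies in the gas phase, with barriers from the minimum at the reactant end of the path. Between M06-2X/def2-TZVP and ωB97M-V/def2-TZVP this step's barrier moves by -2.7 kcal/mol: from 58.8 kcal/mol to 56.1 kcal/mol. That move has a median of -3.0 kcal/mol in its class (72 steps computed alike) and runs from -3.9 kcal/mol to -2.4 kcal/mol in eight of ten: this step lies inside that span. What carries over to a next step computed alike is the barrier at M06-2X/def2-TZVP plus the class's median, with an allowance of 0.9 kcal/mol, as an estimate of the barrier at ωB97M-V/def2-TZVP: it held in eight of ten or more of these steps. Left as it stands, this step's 58.8 kcal/mol at M06-2X/def2-TZVP lies 2.7 kcal/mol from its barrier at ωB97M-V/def2-TZVP; with the median added the sum reads 55.8 kcal/mol and misses by 0.3 kcal/mol: within the allowance. This step belongs to the 72 steps counted.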